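`O=[c:1]1[o:8][c:7](-c2ccc(-c3ccccc3Cl)s2)[n:5][s:9]1`

Notes to self on this ring, so I can rebuild the reasoning later. Start with the drawing. The reactant is a five-membered ring of C1, O8, C7, N5 and S9. C1 carries the exocyclic carbonyl oxygen and has the two ring heteroatoms O8 and S9 as neighbours. O8 links C1 to C7. C7 is the one ring atom with a carbon substituent: a thiophene ring, which in turn bears a chlorophenyl group. N5 sits next to C7 on one side and next to S9 on the other, and it carries no substituent. S9 has just its two ring neighbours, N5 and C1.

The step as drawn: `O=[c:1]1[o:8][c:7](-c2ccc(-c3ccccc3Cl)s2)[n:5][s:9]1>>O=[C:1]=[O:8].Clc1ccccc1-c1ccc([C:7]#[N+:5][S-:9])s1`.

The step drawn here, read from left to right, is a loss of carbon dioxide from a 1,3,4-oxathiazol-2-one to a nitrile sulfide.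

Now read the two sides against each other. Two bonds break, C7-O8 and S9-C1, and the ring is gone on the right. C1 leaves with O8 and the carbonyl oxygen as carbon dioxide, where C1-O8 is drawn as a double bond. The remaining atoms stay in one piece: the thiophene on C7, then C7-N5 drawn as a triple bond, then S9 as the terminal atom. Formal charges appear in that chain, plus on N5 and minus on S9. Nothing in the thiophene or the chlorophenyl group changes in the drawing.

Conventions next, ahead of any number. For the bookkeeping, energies are given in electronic energy at B3LYP-D3(BJ)/def2-SVP in the gas phase, unless something else is named, and a barrier is counted from the minimum at the reactant end of the path. For the bonds, by bond order is meant the Wiberg bond order in the IAO basis, by charge the IAO charge.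

Three questions are open, all on the two breaking bonds, and I take them along the path. Where does the transition state lie? The transition state lies at 48% of the stretch of the path in which the bonds change. The atoms to watch there are C7, O8, S9 and C1: 48% into the stretch of the path in which the bonds change, the electronic energy at B3LYP-D3(BJ)/def2-SVP in the gas phase stands at 33.5 kcal/mol above the minimum at the reactant end of the path; C7-O8 is 2.04 Å long (bond order 0.27), S9-C1 is 2.19 Å long (0.53). The climb to that point comes out as a barrier in electronic energy above the minimum at the reactant end of the path at B3LYP-D3(BJ)/def2-SVP in the gas phase that comes to 33.5 kcal/mol. Right beside it stands a barrier in electronic energy above the minimum at the reactant end of the path at ωB97M-V/def2-TZVP//B3LYP-D3(BJ)/def2-SVP in the gas phase that comes to 41.8 kcal/mol.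

How far have the two breaking bonds come at the transition state? The two breaking bonds have made 61% of their change in bond order at the transition state, on average: by that measure (under 40% early, over 60% late) it is late; where it lies on the way, in per cent of the stretch, is another measure.

Do C7-O8 and S9-C1 change together, or one after the other? Along the path S9-C1 lags behind C7-O8. Bond by bond, C7-O8 reaches half of its change at 32% of the stretch of the path in which the bonds change, and S9-C1 reaches half of its change at 49% of that stretch.

Then the same two bonds, C7-O8 and S9-C1, once more: 96% into the stretch of the path in which the bonds change, the electronic energy at B3LYP-D3(BJ)/def2-SVP in the gas phase stands at 19.6 kcal/mol above the minimum at the reactant end of the path; C7-O8 is 2.46 Å long (bond order 0.02), S9-C1 is 2.68 Å long (0.11). The point at 96% of that stretch is not the path's end: its energy stands 12.0 kcal/mol above the minimum at the product end of the path. The step carries a reaction energy in electronic energy between the minima at the two ends of the path at B3LYP-D3(BJ)/def2-SVP in the gas phase that comes to 7.6 kcal/mol. On the same geometries the more reliable ωB97M-V/def2-TZVP gives this step a reaction energy of +17.8 kcal/mol.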